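`CC(C)(C)[N:4]=[N+:1]=[N-:8].C[C:5]#[C:3]Br>>CC(C)(C)[n:4]1[n:1][n:8][c:5](C)[c:3]1Br`

`CC(C)[N:4]=[N+:1]=[N-:8].C[C:5]#[C:3]Br>>CC(C)[n:4]1[n:1][n:8][c:5](C)[c:3]1Br`

The pair shown is made of two reactions of a single class: from left to right as drawn, a 1,3-dipolar cycloaddition of an azide to an alkyne each time.

The single change between the two structures is the group on N4: the tert-butyl member carries a tert-butyl group there, the isopropyl member an isopropyl group. In the tert-butyl member the carbon bonded to N4 bears three methyl groups; in the isopropyl member it bears two methyl groups and a hydrogen. On the left-hand side of each reaction stand two separate molecules: the azide, with its chain of three nitrogens N4, N1 and N8, formally positive at N1 and formally negative at N8, and the alkyne, with bromine on C3 and a methyl group on C5. On the right-hand side stands one molecule, a triazole with a five-membered ring of N4, N1, N8, C5 and C3 and no formal charges. That side has two bonds that the left-hand side has not: N4-C3 and N8-C5. No two atoms bonded on the left-hand side are parted on the right-hand side. N4-N1 drops to a single bond, and C3-C5, a triple bond on the left, is a ring bond on the right. The changed group sits directly on N4, an atom whose bonds change, on both sides; on the right-hand side N4 has C3, with its bromine, as a ring neighbour.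

The four numbers rest on the structures optimised in the gas phase; the reaction energies compared are electronic ones, from the single level B3LYP-D3(BJ)/def2-SVP; either member's reaction energy is a difference between the separate, relaxed molecules of the two sides: right-hand side less left-hand side; lower means further towards the negative; at 1.0 kcal/mol or less apart, two reaction energies are too close to call.

In the gas phase the reaction energy of the tert-butyl member is -73.3 kcal/mol and that of the isopropyl member -76.5 kcal/mol; the isopropyl member's reaction energy is the lower of the two, by 3.2 kcal/mol.

For the reaction energy in a conductor-like polarizable continuum model of acetonitrile the calculation returns -73.9 kcal/mol for the tert-butyl member and -77.3 kcal/mol for the isopropyl member; the difference comes to 3.4 kcal/mol, and the lower value belongs to the isopropyl member.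

The isopropyl member's reaction energy less the tert-butyl member's equals the energy of an exchange on paper, in which the isopropyl member's reaction runs forwards and the tert-butyl member's backwards.

The shifts from the gas phase to the conductor-like model of acetonitrile are -0.6 kcal/mol (the tert-butyl member) and -0.8 kcal/mol (the isopropyl member); the difference reads -3.2 kcal/mol in the gas phase and -3.4 kcal/mol in the conductor-like model of acetonitrile and so changes by 0.2 kcal/mol.

From 327 reactions of this class 420 pairs were formed and counted: the median shift of a reaction energy is 1.2 kcal/mol in size, the median change of a difference 0.4 kcal/mol; eight in ten differences change by 1.0 kcal/mol or less; a lower member is named in the gas phase in 264 pairs; in the conductor-like model of acetonitrile that member stays lower in 215, gives way in 1, and the call is too close in 48; this pair is part of that count.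

For a pair of the class that was not counted, take the difference in the conductor-like model of acetonitrile to be its value in the gas phase: within 1.0 kcal/mol of that value eight times out of ten; in 215 of the 264 ranked pairs the lower member stays the same; for a single reaction energy the median shift is 1.2 kcal/mol, two times the difference's 0.4 kcal/mol or more; the counts compare one setting with the other and give no verdict on the continuum model.

This pair's own difference changes by 0.2 kcal/mol between the two settings, within the rule's 1.0 kcal/mol; in the gas phase as in the conductor-like model of acetonitrile, the lower reaction energy belongs to the isopropyl member.

How often such an estimate holds was counted on some computed cases of the class; for further cases it may hold less often.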